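Student: When `CCCN` hands two hydrogens to `CC=O`, where along the path does the transition state lie, and how high is it?

Let us begin with what the drawn structures show, written with labels as `C[CH:5]=[O:8].CC[CH2:1][NH2:9]>>[H]/[N:9]=[CH:1]/CC.C[CH2:5][OH:8]`. In the amine, C1 carries an ethyl group, the hydrogen H1 and the nitrogen N9, and N9 in turn carries H9. In the aldehyde, C5 carries a methyl group and is doubly bonded to O8. On the product side stand the imine `[H]/[N:9]=[CH:1]/CC` and the alcohol `C[CH2:5][OH:8]`. Four bonds to hydrogen are involved: H1-C1 breaks, C5-H1 forms, H9-N9 breaks, O8-H9 forms. Beside them, C1-N9 rises to a double bond and C5-O8 drops to a single bond. The reacting atoms C1, H1, C5, O8, H9 and N9 make up a ring of six atoms at the transition state.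

What would one expect from this alone? The forecaster reasoned that the lone pair on N9 should push H1 toward leaving as a hydride, and it reasoned that the ethyl group on C1 should help. The forecaster judged C5 to be a decent taker of that hydride. The forecaster thought that H9 would be a poor proton to give and that O8 would be a poor base to take it. It reasoned that the proton shift should become easy only once the hydride had started to move. From this the forecaster expected C5-H1 to change before O8-H9, and it expected a path in two stages through one transition state. The forecaster pictured H1 as about equally shared at the saddle, so it expected a central transition state. With neutral partners and nothing to catalyse the transfer, the forecaster expected a high barrier.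

Now we walk the path. Two conventions come before the numbers: by bond order is meant the Wiberg bond order in the IAO basis, and what follows is electronic energy at B3LYP-D3(BJ)/def2-SVP in the gas phase wherever nothing else is named, with each barrier counted from the complex of the two partners.

Look at the start of the stretch, at how H1 and H9 stand between their old and new partners. The calculation gives that 1% into the stretch of the path in which the bonds change, the electronic energy at B3LYP-D3(BJ)/def2-SVP in the gas phase stands at 7.5 kcal/mol above the complex of the two partners; C5-H1 is 1.92 Å long (bond order 0.06), O8-H9 is 1.82 Å long (0.05), H1-C1 is 1.13 Å long (0.87), H9-N9 is 1.02 Å long (0.87).

Next look at the top of the path, at the same four bonds. There, 54% into that stretch the energy stands at 30.2 kcal/mol; C5-H1 is 1.27 Å long (bond order 0.59), O8-H9 is 1.34 Å long (0.31), H1-C1 is 1.52 Å long (0.33), H9-N9 is 1.16 Å long (0.59). At this point H1 lies further toward C5 than in the forecaster's picture of about equal sharing.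

That point is the saddle itself: the transition state comes at 54% of the stretch of the path in which the bonds change. On its position, the blind forecast that the transition state would be central holds: judged by how far the bond changes have come, the transition state is central.

How do the two hydrogens compare there? By the calculation, at the transition state, C5-H1 is further along than O8-H9. Each hydrogen can also be taken on its own: H1-C1 and C5-H1 are about equally far along at the transition state, and at the transition state, H9-N9 and O8-H9 are about equally far along.

What about the sequence along the whole path? The calculation finds that C5-H1 reaches half of its change at 48% of the stretch of the path in which the bonds change, while O8-H9 reaches half of its change at 58% of that stretch. On the sequence, the blind forecast that C5-H1 would change before O8-H9 along the path has the numbers leaning in its favour: they put C5-H1 ahead, though not by enough on every measure for a firm call. On the shape of the path, the forecast that the path would run in two stages does not hold: the path has a single stage.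

Your last question was the height. The calculation gives a 30.2 kcal/mol barrier in electronic energy above the complex of the two partners at B3LYP-D3(BJ)/def2-SVP in the gas phase. On the same geometries the second level gives a 37.4 kcal/mol barrier in electronic energy above the complex of the two partners at ωB97M-V/def2-TZVP//B3LYP-D3(BJ)/def2-SVP in the gas phase. As for the estimate, the blind forecast of 38.0 kcal/mol for the barrier in electronic energy above the complex of the two partners at B3LYP-D3(BJ)/def2-SVP in the gas phase came out 7.8 kcal/mol too high.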